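In `FC(F)(F)c1cccc([C:5]#[N+:1][CH2-:7])c1.CN(C)[C:2]#[N:6]>>CN(C)[C:2]1=[N:6][CH2:7][N:1]=[C:5]1c1cccc(C(F)(F)F)c1`, the bonds that have to be made are C5-C2 and C7-N6. As drawn, from left to right, this step is a 1,3-dipolar cycloaddition of a nitrile ylide to a cyano group. The ylide is drawn as a chain of three atoms, C5, N1 and C7. C5 is triple-bonded to N1 and singly bonded to a phenyl ring, and that ring bears a trifluoromethyl group meta to C5. N1 carries a formal positive charge. C7 is a methylene end with a formal negative charge, joined to N1 by a single bond. The other molecule holds a cyano group, with C2 triple-bonded to N6, and C2 is attached to the nitrogen of a dimethylamino group. N6 is the terminal atom of that molecule and has no further substituent. The new bond C5-C2 joins the aryl-bearing carbon of the ylide to the amino-bearing carbon of the cyano group. The new bond C7-N6 joins the methylene end to the terminal nitrogen. C2-N6 is a triple bond on the left of the drawing and a double bond on the right. The triple bond at C5 is likewise drawn as a double bond in the product, where N1 and C7 carry no formal charge. The product ring has five members, in the sequence C2, N6, C7, N1 and C5, and C7 is its methylene carbon, flanked by the two ring nitrogens. Within that ring, C5 holds the aryl group and C2 holds the dimethylamino group. No structure was relaxed in a solvent model: each such model acts on the gas-phase geometries as they are; a barrier is counted from the separated molecules; the barriers told here are electronic energies, all at B3LYP-D3(BJ)/def2-SVP. This step's barrier stands at 4.6 kcal/mol in the gas phase and at 7.9 kcal/mol in a conductor-like polarizable continuum model of acetonitrile: the change of medium shifts the barrier by +3.3 kcal/mol. Looking at all 34 counted steps of this class, this change of medium moves the barrier by +2.0 kcal/mol in the median; +0.4 kcal/mol to +3.8 kcal/mol covers eight of ten steps; this step, itself counted, lies within that span. If a further step of this class is in question, its barrier in the gas phase plus 2.0 kcal/mol stands for the one in the conductor-like model of acetonitrile; the margin that goes with the estimate is 1.8 kcal/mol, the span's greatest distance from the median; no error of a continuum model is in that margin, only the spread of the shift; with 1.8 kcal/mol of margin on 2.0 kcal/mol, eight cases of ten share the sign of the shift, while its size runs from +0.4 kcal/mol to +3.8 kcal/mol: which way is settled, how far is not. Taking this step as the case, 4.6 kcal/mol plus 2.0 kcal/mol is 6.6 kcal/mol, beside 7.9 kcal/mol computed in the conductor-like model of acetonitrile, and that leaves 1.3 kcal/mol, inside the margin; with nothing added the gap would be 3.3 kcal/mol.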